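How high is the barrier for this copper step, and what does the geometry do on the way up? Here is the step, an aryl bromide meeting a copper complex: `CCCN(CC1CC1)c1cc([NH:4]c2c(Cl)cc(Cl)c[c:1]2[Br:6])ncn1.[Cu:2]<-1(<-[n]2ccccc2-c2cccc[n]12)[N:3]1CCCC1=[O:5]>>[Cu:2]<-1([c:1]2c([NH:4]c3ncnc(N(CC4CC4)CCC)c3)c(cc(c2)Cl)Cl)(<-[n]2c(cccc2)-c2[n]1cccc2)([N:3]1C(CCC1)=[O:5])[Br:6]`

OrbMol v2 (a neural network potential) produced both energies and geometries. One partner is the aryl bromide. Br6 sits on C1 of a dichlorophenyl ring, and the ring carbon beside C1 holds the amine nitrogen that carries H4. That nitrogen leads to a pyrimidine ring, which bears a tertiary amine with propyl and cyclopropylmethyl groups. The other partner is the copper complex. The ligands of Cu2 at the start include bipyridine and a deprotonated pyrrolidinone. N3 is the pyrrolidinone nitrogen on Cu2, and O5 is the carbonyl oxygen of that same ring. The change drawn is an oxidative addition of an aryl halide to a neutral copper complex. As the drawing has it, Cu2-C1 and Cu2-Br6 form, and C1-Br6 breaks.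

The drawing leaves a few things open. How do the two partners sit at the start? At the start the two molecules form a single complex. At the start the aryl halide lies beside the complex and is not bound to Cu2, so the barrier holds its whole approach. Which spin state applies? All three points were computed with paired spins, as a singlet.

Now the three points. How far does Br6 travel from C1? C1-Br6 is 1.89 Å in the starting form, 2.19 Å at the top of the barrier and 2.88 Å in the final form. What happens to the new bonds at Cu2? Cu2-C1 moves from 2.09 Å at the top of the barrier to 1.89 Å in the final form. Cu2-Br6 is 2.37 Å at the top of the barrier and 2.31 Å in the final form. What do the angles at Cu2 do? At the top of the barrier the angle C1-Cu2-Br6 is 59°, in the final form 86°. The angle N3-Cu2-C1 runs from 92° at the top of the barrier to 84° in the final form. And the bond to the pyrrolidinone? Cu2-N3 moves from 1.96 Å at the top of the barrier to 1.90 Å in the final form. What about the contact between the amine and the carbonyl? In the starting form H4···O5 is 1.8 Å, at the top of the barrier 1.8 Å, in the final form 1.9 Å.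

OrbMol v2 was fitted to ωB97M-V/def2-TZVPD; a small network taught at this level on similar steps corrected the electronic energies. On to the energies. Gas-phase electronic energy is meant, counted from the first minimum. The path passes through a saddle point 23.1 kcal/mol above the start. A single arrangement and conformer of the partners was followed, and a lower one is not ruled out. The second minimum sits 15.6 kcal/mol above the first. The electronic energies hold no zero-point energy. This is a single step of the cycle, from a complex taken as already formed. One nitrogen of the chelating ligand is held only loosely by copper once this step has ended.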